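Which bonds change when the tetrazole below gives off dinitrogen, and what barrier and what correction belong to this step?

As drawn in `CC(C)[c:1]1[n:7][n:3][n:2](-c2ccccc2)[n:5]1>>CC(C)[C:1]#[N+:5][N-:2]c1ccccc1.[N:7]#[N:3]`, an isopropyl group sits on C1 and a phenyl group sits on N2. The step drawn here, read from left to right, is a loss of dinitrogen from a 2,5-disubstituted tetrazole to a nitrile imine.

The reactant `CC(C)[c:1]1[n:7][n:3][n:2](-c2ccccc2)[n:5]1` is one neutral molecule built on a five-membered ring of one carbon and four nitrogens. Round the ring from C1 the atoms stand in the order N7, N3, N2, N5, and N5 is bonded to C1 in turn. C1 carries the isopropyl group through that group's central carbon, which bears one hydrogen and two methyl groups. N2 carries the phenyl group through a bond from nitrogen to a phenyl carbon. N7, N3 and N5 bear no substituent.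

N7 and N3 are neighbours in the ring, and each has one further ring bond: N7 to C1, and N3 to N2. These are the two bonds that break in the step: C1-N7 breaks and N2-N3 breaks. The pair N7 and N3 then stands apart as dinitrogen, `[N:7]#[N:3]`, with N3-N7 drawn as a triple bond. One molecule has become two, and the five-membered ring is gone. In the second product, `CC(C)[C:1]#[N+:5][N-:2]c1ccccc1`, an open chain runs from the isopropyl group through C1, N5 and N2 to the phenyl group. C1-N5 is drawn as a triple bond, N5 bears a formal positive charge and N2 bears a formal negative charge.

B3LYP-D3(BJ)/def2-SVP, gas phase, for energies, geometries and harmonic frequencies alike; in this class one molecule passes through the saddle point, and both barriers count from the reactant at its lowest located minimum. The energy that vibrations keep at absolute zero, the zero-point energy, differs between starting point and saddle point: that difference is added. A correction of -3.5 kcal/mol leads from 38.6 kcal/mol in electronic energy to 35.1 kcal/mol with zero-point energy. In the 197 reactions counted for this class the median correction is -3.7 kcal/mol, four in five from -3.9 kcal/mol to -3.6 kcal/mol. A margin of 0.2 kcal/mol around the electronic barrier less 3.7 kcal/mol took in at least four in five of these reactions: keep it for a further reaction. For this reaction the median correction gives 34.9 kcal/mol, the computed barrier 35.1 kcal/mol: a gap of 0.2 kcal/mol, inside the margin.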